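Start with the ring of atoms in which the bonds change, and here is the reaction that holds it: `CS/[CH:2]=[CH:8]/[CH:4]=[CH2:6].C/[CH:9]=[CH:3]/C=O>>CS[C@H:2]1[CH:8]=[CH:4][CH2:6][C@@H:9](C)[C@@H:3]1C=O`. At the transition state, C2, C8, C4, C6, C9 and C3 form a ring of six atoms. As drawn, from left to right, this step is a Diels-Alder reaction.

What can you read off the drawing? C6 is the methylene end of the chain, and C2, at its other end, carries the sulfur with its methyl group. In the partner, C9 carries a methyl group and C3 the formyl group. Which bonds change? C6-C9 forms and C2-C3 forms. C6-C4, C8-C2 and C9-C3 each drop to a single bond, and C4-C8 rises to a double bond. The saddle point is exo, with the formyl group s-cis to the C9-C3 double bond.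

The saddle point and the minima on both sides were optimised at B3LYP-D3(BJ)/def2-SVP, and every other level here is a single point on those structures. So, how high is the barrier at that level, what does it come to at each of the others, and how far apart do the numbers lie?

Here the level is B3LYP-D3(BJ)/def2-SVP in the gas phase, energies are told in electronic energy and a barrier is measured from the separated molecules, save where something else is named. The optimised structures themselves give a barrier that comes to 9.1 kcal/mol above the separated molecules, in electronic energy at B3LYP-D3(BJ)/def2-SVP in the gas phase. Take the first single point, and you find a barrier that comes to 20.1 kcal/mol above the separated molecules, in electronic energy at B3LYP/6-31G(d)//B3LYP-D3(BJ)/def2-SVP in the gas phase. The next level brings a barrier that comes to 12.6 kcal/mol above the separated molecules, in electronic energy at M06-2X/6-31G(d)//B3LYP-D3(BJ)/def2-SVP in the gas phase. Change the basis set, and the calculation has a barrier that comes to 16.1 kcal/mol above the separated molecules, in electronic energy at M06-2X/def2-TZVP//B3LYP-D3(BJ)/def2-SVP in the gas phase. The last of the levels yields a barrier that comes to 17.2 kcal/mol above the separated molecules, in electronic energy at ωB97M-V/def2-TZVP//B3LYP-D3(BJ)/def2-SVP in the gas phase.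

And the energy of the whole step? You start again from the geometry's own level, with a reaction energy that comes to -38.2 kcal/mol between the separate, relaxed molecules of the two sides, in electronic energy at B3LYP-D3(BJ)/def2-SVP in the gas phase. The first single point brings a reaction energy that comes to -26.5 kcal/mol between the separate, relaxed molecules of the two sides, in electronic energy at B3LYP/6-31G(d)//B3LYP-D3(BJ)/def2-SVP in the gas phase. Next in line stands a reaction energy that comes to -45.0 kcal/mol between the separate, relaxed molecules of the two sides, in electronic energy at M06-2X/6-31G(d)//B3LYP-D3(BJ)/def2-SVP in the gas phase. With the other basis set, you read a reaction energy that comes to -37.3 kcal/mol between the separate, relaxed molecules of the two sides, in electronic energy at M06-2X/def2-TZVP//B3LYP-D3(BJ)/def2-SVP in the gas phase. The last level has a reaction energy that comes to -40.0 kcal/mol between the separate, relaxed molecules of the two sides, in electronic energy at ωB97M-V/def2-TZVP//B3LYP-D3(BJ)/def2-SVP in the gas phase.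

Now for the shifts in the barrier, level by level, in the same order. Here is the first: set against B3LYP-D3(BJ)/def2-SVP, B3LYP/6-31G(d)//B3LYP-D3(BJ)/def2-SVP raises the barrier, counted from the separated molecules, by 11.0 kcal/mol; both barriers are in electronic energy in the gas phase. Move on to the second: set against B3LYP-D3(BJ)/def2-SVP, M06-2X/6-31G(d)//B3LYP-D3(BJ)/def2-SVP raises the barrier, counted from the separated molecules, by 3.5 kcal/mol; both barriers are in electronic energy in the gas phase. Then comes the third: set against B3LYP-D3(BJ)/def2-SVP, M06-2X/def2-TZVP//B3LYP-D3(BJ)/def2-SVP raises the barrier, counted from the separated molecules, by 7.0 kcal/mol; both barriers are in electronic energy in the gas phase. And you finish with the fourth: set against B3LYP-D3(BJ)/def2-SVP, ωB97M-V/def2-TZVP//B3LYP-D3(BJ)/def2-SVP raises the barrier, counted from the separated molecules, by 8.1 kcal/mol; both barriers are in electronic energy in the gas phase.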